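The question is which bonds change in this step and what barrier the step carries. In `C[S@@:4](=[O:2])[C@H:7]1CC[CH2:3]1>>C[S:4][OH:2].C1C[CH:3]=[CH:7]1`, sulfur S4 of the reactant carries a methyl group, oxygen O2 and the ring carbon C7. The step drawn here, read from left to right, is a sulfoxide syn elimination. The reactant `C[S@@](=O)C1CCC1` is a sulfoxide in which O2 is drawn doubly bonded to S4, and S4 links the methyl group to a cyclobutane. That ring holds four carbons. C7 bears one hydrogen besides S4 and its two ring neighbours. One of these neighbours is C3, a methylene carbon of the ring, and one of the two hydrogens on C3 is named H3. The remaining two ring carbons are methylene groups, and none of their bonds is among those that change. Along the chain O2, S4, C7, C3, H3 each atom is bonded to the next, so the new bond H3-O2 joins the two ends of this chain. Two bonds break in the step, H3-C3 and C7-S4, and one forms, H3-O2. The ring bond C3-C7, single in the reactant, rises to a double bond, and the S4-O2 double bond drops to a single bond. One molecule thus becomes two. The ring survives as cyclobutene, `[CH:3]1=[CH:7]CC1`, with a new double bond and one hydrogen on each of C3 and C7. The sulfur fragment is the sulfenic acid `C[S:4][OH:2]`, in which S4 bears the methyl group and O2, and O2 bears the former H3. On geometries from B3LYP-D3(BJ)/def2-SVP throughout: electronic energies in the gas phase, with barriers from the reactant at its lowest located minimum. The barrier of this step: 27.5 kcal/mol at B3LYP-D3(BJ)/def2-SVP; 35.1 kcal/mol at B3LYP-D3(BJ)/def2-TZVP; the move, +7.6 kcal/mol. In its class, 35 steps computed alike, the same change comes to +6.5 kcal/mol in the median and to between +6.0 kcal/mol and +7.2 kcal/mol in eight of ten: this step lies over the upper end of that span. Add the class's median to a barrier at B3LYP-D3(BJ)/def2-SVP: in eight of ten or more of these steps the sum lay within 0.7 kcal/mol of the barrier at B3LYP-D3(BJ)/def2-TZVP; on a next step of the class allow for as much. On this step itself 27.5 kcal/mol with the median added gives 34.0 kcal/mol, 1.1 kcal/mol from the 35.1 kcal/mol at B3LYP-D3(BJ)/def2-TZVP: outside that allowance; with nothing added the two barriers lie 7.6 kcal/mol apart; this step is one of the 35 steps counted.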